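Which groups sit on or next to the reacting atoms of `C[C:7](=[CH:5]N)[CH3:8].C[C:4](C)=[NH:2]>>C[C:4](C)([NH2:2])[CH:5](N)[C:7](C)=[CH2:8]`? The enamine `C[C:7]([CH3:8])=[CH:5]N` has an amino group and one hydrogen on C5, and C5 is double-bonded to C7, which carries two methyl groups. The carbon of one of those methyl groups is C8, and H8 is one of its three hydrogens. The imine `C[C:4](C)=[NH:2]` has two methyl groups on C4, and C4 is double-bonded to N2, which carries one hydrogen. Neither molecule carries a formal charge as drawn.

A class means here the same pattern of bonds that form, break or change their order, between the same elements; its members are steps of two public data sets, computed anew.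

Which bonds change? Two bonds form, and both join the two molecules. C4-C5 forms between the imine carbon and the enamine carbon that bears the amino group. N2-H8 forms between the imine nitrogen and the hydrogen from the methyl group on C7. One bond breaks: C8-H8 breaks on that same methyl group. Three further bonds change their order as drawn: C7-C5 drops to a single bond, C8-C7 rises to a double bond, and C4-N2 drops to a single bond.

How do the reacting atoms connect at the saddle point? There C4, N2, H8, C8, C7 and C5 form a ring of six atoms, linked in that sequence.

What is new in the product `[CH2:8]=[C:7](C)[CH:5](N)[C:4](C)(C)[NH2:2]`? The new C4-C5 bond joins two neighbouring carbons that each bear an amino group, and C4 also carries its two methyl groups. C7 now carries a methylene end, C8, in place of a methyl group.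

Counted from the separated molecules: electronic energies, gas phase, geometries from B3LYP-D3(BJ)/def2-SVP throughout.

From M06-2X/def2-TZVP to ωB97M-V/def2-TZVP this step's barrier goes from 33.2 kcal/mol to 35.3 kcal/mol: by +2.1 kcal/mol.

Among the 52 steps of its class computed alike the median move is +1.4 kcal/mol; between +0.3 kcal/mol and +2.1 kcal/mol lie eight of ten: this step lies at the upper edge of that span.

The barrier at M06-2X/def2-TZVP with the class's median added came within 1.1 kcal/mol of the barrier at ωB97M-V/def2-TZVP in eight of ten or more of these steps: allow for as much on a next step of the class.

For this step the sum is 34.6 kcal/mol and the barrier at ωB97M-V/def2-TZVP 35.3 kcal/mol: 0.7 kcal/mol apart, within the allowance; with nothing added the two barriers lie 2.1 kcal/mol apart; this step is itself among the 52 steps counted.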